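`C/[N:8]=[N+:9](\C)[N-:5]C(=O)C(F)(F)F.COC[C:7]#[CH:1]>>COC[C:7]1=[CH:1][N:8](C)[N:9](C)[N:5]1C(=O)C(F)(F)F`

`C/[N:8]=[N+:9](\C)[N-:5]C(=O)C(F)(F)F.CC[C:7]#[CH:1]>>CC[C:7]1=[CH:1][N:8](C)[N:9](C)[N:5]1C(=O)C(F)(F)F`

Read from left to right, both reactions drawn here are of one class: each is a 1,3-dipolar cycloaddition of an azimine to an alkyne.

Both the methoxymethyl member and the ethyl member start from the same azimine, a chain of three nitrogens, N8, N9 and N5. N8 carries a methyl group and is double-bonded to N9. N9 carries the second methyl group and the formal positive charge. N5 carries the formal negative charge and a trifluoroacetyl group. The partner in each reaction is a terminal alkyne: C1 is the end carbon and bears a hydrogen, and C7 is the inner carbon and bears the substituent.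

The bond changes are the same in both members. Two bonds form, N8-C1 and N5-C7. No bond breaks outright: N8-N9 drops to a single bond, and C1-C7 drops from a triple to a double bond.

The one thing changed is the group on C7, which stands directly on an atom that takes a new bond. In the methoxymethyl member, it is a methylene carbon joined to an oxygen that carries a methyl group. In the ethyl member, it is a methylene carbon joined to a methyl group.

Each product is a neutral ring of five atoms, running C1, N8, N9, N5, C7 and back to C1, and it keeps both methyl groups on N8 and N9 and the trifluoroacetyl group on N5.

At 1.0 kcal/mol or less a gap counts as too close to call; for either member a barrier is the height above the separated molecules; the energies at both levels rest on the geometries optimised at B3LYP-D3(BJ)/def2-SVP; the barriers are given in electronic energy, in the gas phase.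

At B3LYP-D3(BJ)/def2-SVP the calculation gives 3.5 kcal/mol for the methoxymethyl member and 5.4 kcal/mol for the ethyl member: the two lie 1.9 kcal/mol apart, and the methoxymethyl member has the lower barrier.

The methoxymethyl member's barrier stands at 9.6 kcal/mol and the ethyl member's at 11.4 kcal/mol at B3LYP-D3(BJ)/def2-TZVP; the gap is 1.8 kcal/mol, and the lower barrier is the methoxymethyl member's.

The barriers move by +6.1 kcal/mol for the methoxymethyl member and by +6.0 kcal/mol for the ethyl member between B3LYP-D3(BJ)/def2-SVP and B3LYP-D3(BJ)/def2-TZVP; taken as the ethyl member's barrier less the methoxymethyl member's, the gap is +1.9 kcal/mol at B3LYP-D3(BJ)/def2-SVP and +1.8 kcal/mol at B3LYP-D3(BJ)/def2-TZVP, a move of 0.1 kcal/mol.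

Taking the counted pairs of the class together, 532 pairs of 359 reactions, a gap moves by 0.6 kcal/mol in the median where a barrier moves by 5.1 kcal/mol (sizes alone), and by 1.4 kcal/mol or less in eight pairs of ten; of the 355 pairs whose gap is called at B3LYP-D3(BJ)/def2-SVP, the order at B3LYP-D3(BJ)/def2-TZVP is the same in 311, the reverse in none and too close to call in 44; the count takes in this pair too.

For a further pair of this class, the estimate of the gap at B3LYP-D3(BJ)/def2-TZVP is the gap at B3LYP-D3(BJ)/def2-SVP, to within 1.4 kcal/mol in eight cases of ten; a barrier by itself moves by 5.1 kcal/mol in the median, at least twice as far as a gap (0.6 kcal/mol); the 1.4 kcal/mol comes from the spread of the gaps' moves and says nothing of the error of either level.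

The gap of this pair moves by 0.1 kcal/mol, which lies within the 1.4 kcal/mol that covers eight cases of ten; the order of the two holds, with the methoxymethyl member the lower at B3LYP-D3(BJ)/def2-SVP as at B3LYP-D3(BJ)/def2-TZVP.

How often such an estimate holds was counted on some computed cases of the class; for further cases it may hold less often.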